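Question: given `C[N+:7]([C-:4](c1ccc(C(F)(F)F)cc1)[CH:1]=[CH2:9])=[CH2:8]>>C[N:7]1[C:4](c2ccc(C(F)(F)F)cc2)=[CH:1][CH2:9][CH2:8]1`, which bonds have to be made and broken between the labelled atoms, what does each reacting atom carry, and what barrier does the calculation give for the step?

The step drawn here, read from left to right, is a 1,5-electrocyclisation of a C-vinyl azomethine ylide.

C8-C9 is the one bond to be made. No bond breaks outright, and the other three bonds change order: N7-C8 drops to a single bond, C1-C9 drops to a single bond, and C4-C1 rises to a double bond.

The reactant is an open chain that runs C8, N7, C4, C1, C9. N7 carries the positive formal charge and a methyl group, and it is joined by a double bond to C8, a methylene end. C4 carries the negative formal charge; it has single bonds to N7 and C1 and also bears a benzene ring, with a trifluoromethyl group para to C4. C1 bears one hydrogen and is joined by a double bond to C9, the other methylene end. Neither C8 nor C9 carries any substituent beyond its two hydrogens. The benzene ring and its trifluoromethyl group stay unchanged, as does the methyl group on N7.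

The product is a neutral five-membered ring of N7, C4, C1, C9 and C8, closed by the new C8-C9 bond. Its ring double bond is C4-C1, with the benzene ring on C4 and one hydrogen on C1, and C8 and C9 are now ring methylene groups.

Barriers from the reactant at its lowest located minimum, in electronic energy, in the gas phase, on geometries optimised at B3LYP-D3(BJ)/def2-SVP.

The barrier of this step: 11.3 kcal/mol at M06-2X/def2-TZVP; 9.1 kcal/mol at ωB97M-V/def2-TZVP; the move, -2.2 kcal/mol.

The class's own record, 93 steps computed alike: a median move of -1.6 kcal/mol, eight of ten from -2.4 kcal/mol to -1.4 kcal/mol: this step lies inside that span.

For a next step of this class computed alike: add the class's median to the barrier at M06-2X/def2-TZVP and allow for 0.8 kcal/mol: in eight of ten or more of these steps the sum lay that near the barrier at ωB97M-V/def2-TZVP.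

This step's own sum, 9.7 kcal/mol, misses its barrier at ωB97M-V/def2-TZVP by 0.6 kcal/mol: within the allowance; without the median added the miss is 2.2 kcal/mol; this step is itself among the 93 steps counted.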